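Which bonds have to be made and broken in `FC(F)(F)[C:3]([CH:4]=[CH2:2])=[O:6].C1C[CH:5]=[CH:8]O1>>FC(F)(F)[C:3]1=[CH:4][CH2:2][C@@H:8]2OCC[C@@H:5]2[O:6]1`, and how high is the barrier of this step? The step drawn here, read from left to right, is a hetero-Diels-Alder reaction of a heterodiene with an alkene. Two bonds have to be made: C2-C8 forms and O6-C5 forms. No bond breaks outright. Of the bonds already present, C3-O6 drops to a single bond, C2-C4 drops to a single bond, C8-C5 drops to a single bond, and C4-C3 rises to a double bond. The heterodiene is `[CH2:2]=[CH:4][C:3](=[O:6])C(F)(F)F`, an open chain in which O6 is double-bonded to C3, C3 is singly bonded to C4, and C4 is double-bonded to C2. C3 carries the trifluoromethyl group, C4 carries one hydrogen, and C2 is a methylene end with two hydrogens. The alkene is `[CH:5]1=[CH:8]OCC1`, a five-membered ring of four carbons and one oxygen, with its double bond between C5 and C8. C8 is bonded to the ring oxygen and C5 to a ring methylene group, and each of the two carries one hydrogen. At the saddle point the reacting atoms form a ring of six atoms, and the shape is endo. The product `FC(F)(F)[C:3]1=[CH:4][CH2:2][C@@H:8]2OCC[C@@H:5]2[O:6]1` has a new six-membered ring made of O6, C3, C4, C2, C8 and C5, which shares the C8-C5 bond with the five-membered ring. In it C3 bears O6 and the trifluoromethyl group, C2 is a methylene group bound to C8, C5 bears O6, and C8 bears both C2 and the ring oxygen. The geometries come from B3LYP-D3(BJ)/def2-SVP; the barriers, electronic energies in the gas phase, count from the separated molecules. This step's barrier reads 21.1 kcal/mol at B3LYP/def2-SVP and 12.5 kcal/mol at B3LYP-D3(BJ)/def2-SVP, a move by -8.6 kcal/mol. Of its class 153 steps are computed alike: for them that move has a median of -7.4 kcal/mol, and eight of ten lie between -8.5 kcal/mol and -6.5 kcal/mol: this step lies under the lower end of that span. What to allow for on a next step of this class computed alike: 1.1 kcal/mol around the barrier at B3LYP/def2-SVP with the class's median added, as in eight of ten or more of these steps. This step's own sum, 13.7 kcal/mol, misses its barrier at B3LYP-D3(BJ)/def2-SVP by 1.2 kcal/mol: more than the allowance; with nothing added the two barriers lie 8.6 kcal/mol apart; this step is itself among the 153 steps counted. On the same geometries the more reliable ωB97M-V/def2-TZVP gives this step a barrier of 21.1 kcal/mol.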